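Start with what sits around the reacting atoms. In `C[C:1](C)=[NH:5]` the imine carbon C1 carries two methyl groups and is doubly bonded to N5, which bears one hydrogen. In `CO[C:7](C)([NH2:6])[CH3:8]` the carbon C7 carries a methoxy group, a methyl group, the amino nitrogen N6 and the methyl carbon C8, one of whose hydrogens is H8. The products are `[CH2:8]=[C:7](C)OC` and `C[C:1](C)([NH2:5])[NH2:6]`. Two bonds form and two break. C1-N6 forms and N5-H8 forms. H8-C8 breaks and N6-C7 breaks. In the drawn structures C1-N5 drops to a single bond and C7-C8 rises to a double bond. The reacting atoms C1, N5, H8, C8, C7 and N6 make a ring of six atoms at the transition state.

The forecaster reasoned that the methoxy group on C7 would steady positive charge there, so that the hydrogens on C8 would become acidic. It reasoned that the amino group is a poor leaving group and would need C1 to take it up, which should make N5 a strong base. The forecaster expected the hydrogen to sit about in the middle between C8 and N5, and it judged that H8 would lean toward carbon. Converting its guessed distances into bond orders, the forecaster concluded that H8-C8 would be further along than N5-H8. For the barrier the forecaster thought of related six-centre transfers, and it expected the methoxy group to help.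

The saddle point and the energies are the RGD1 data set's: electronic energies at B3LYP-D3/TZVP in the gas phase, each side as the set optimised it, each molecule on its own. The set assigned the saddle point to this reaction with a trained classifier and reports no path followed from it at a DFT level. Bond orders (Wiberg, IAO basis) and IAO charges are ours, at B3LYP-D3(BJ)/def2-SVP on the set's geometries.

The optimised saddle point has 1.78 Å for C1-N6 and 1.11 Å for N5-H8 and 1.78 Å for H8-C8 and 1.54 Å for N6-C7 at the transition state. On the nitrogen side of the hydrogen: the forecast of 1.36 Å for N5-H8 came out 0.25 Å too long. The forecast of 1.33 Å for H8-C8 came out 0.45 Å too short. How far has each bond to H8 come? In shares of bond order, N5-H8 stands at 72% of its change in bond order, and H8-C8 stands at 74% of its change in bond order. The blind forecast that H8-C8 would be further along than N5-H8 at the transition state stays open: the calculation does not settle it. The amino group is next: C1-N6 stands at 63% of its change in bond order at the transition state, while N6-C7 stands at 12% of its change in bond order. The calculation finds that at the transition state, C1-N6 is further along than N6-C7. Over the whole ring, the four forming and breaking bonds have made 55% of their change in bond order on average at the transition state, and the saddle point is central.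

Now the energies. The climb comes out as a barrier of 56.2 kcal/mol above the separate reactants. As for the height: the blind forecast of 44.0 kcal/mol for the barrier came out 12.2 kcal/mol too low. Comparing the two sides gives a reaction energy that comes to 10.7 kcal/mol. For the way back there is a 45.5 kcal/mol reverse barrier above the separate products.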